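Start with what is drawn: `CO[c:3]1o[cH:1][cH:4][cH:6]1.CCOC[CH:8]=[O:9]>>CCOC[C@@H:8]1[C@:3]2(OC)O[C@@H:1]([CH:4]=[CH:6]2)[O:9]1`. C3 carries the methoxy group and is bonded to the ring oxygen. C1 is the other ring carbon on that oxygen, and it carries a hydrogen. C8 is the aldehyde carbon with the ethoxymethyl chain on it, and O9 is its carbonyl oxygen. Two bonds form, C3-C8 and C1-O9. In the drawing, C8-O9 drops to a single bond, C3-C6 and C4-C1 each drop to a single bond, and C6-C4 rises to a double bond.

The step drawn here, read from left to right, is a hetero-Diels-Alder reaction of a diene with a heterodienophile.

The forecaster reasoned that giving up the special stability of the furan ring and breaking the carbonyl pi bond would push the barrier up. The forecaster thought the methoxy group would help only in part, because C8 would attach to the carbon already bearing that oxygen. The forecaster reasoned that swapping the carbonyl pi bond and the ring stability for two new single bonds would pay back only mildly. It expected the bridged bicycle to cost part of that gain, and it expected a slight net release of energy.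

Now for the calculation, where energies are given in electronic energy at ωB97M-V/def2-TZVP//B3LYP-D3(BJ)/def2-SVP in the gas phase and a barrier is counted from the separated molecules, unless something else is named. The climb to the saddle point comes out as a barrier of 25.5 kcal/mol above the separated molecules, in electronic energy at ωB97M-V/def2-TZVP//B3LYP-D3(BJ)/def2-SVP in the gas phase. The blind forecast of 27.0 kcal/mol for the barrier in electronic energy above the separated molecules at ωB97M-V/def2-TZVP//B3LYP-D3(BJ)/def2-SVP in the gas phase proved 1.5 kcal/mol too high, which counts as a hit.

Where else can the count begin? That same saddle point then stands at a barrier of 30.7 kcal/mol above the complex of the two partners, in electronic energy at ωB97M-V/def2-TZVP//B3LYP-D3(BJ)/def2-SVP in the gas phase. The two zeros can be compared at the level of the geometries as well: counted from the complex of the two partners the barrier in electronic energy at B3LYP-D3(BJ)/def2-SVP in the gas phase is 8.1 kcal/mol higher than counted from the separated molecules. Keep basis-set superposition in mind: with a double-zeta basis, partners that sit close use each other's basis functions, so the complex and the saddle point both come out a few kcal/mol too low relative to the separated molecules.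

Next, hold the structures still and change only the method behind the energy. Side by side, with the saddle point and the minima on both sides kept as optimised at B3LYP-D3(BJ)/def2-SVP, the barrier in electronic energy above the separated molecules in the gas phase comes to 22.3 kcal/mol at B3LYP-D3(BJ)/def2-SVP, 27.7 kcal/mol at B3LYP-D3(BJ)/def2-TZVP, 19.1 kcal/mol at PBE0-D3(BJ)/def2-SVP, 29.0 kcal/mol at ωB97X-D/def2-TZVP and 25.5 kcal/mol at ωB97M-V/def2-TZVP. Taking the basis set alone, going from B3LYP-D3(BJ)/def2-SVP to B3LYP-D3(BJ)/def2-TZVP//B3LYP-D3(BJ)/def2-SVP, in electronic energy in the gas phase, raises the barrier, counted from the separated molecules, by 5.4 kcal/mol. A change of functional at the same basis set is the next comparison: going from B3LYP-D3(BJ)/def2-SVP to PBE0-D3(BJ)/def2-SVP//B3LYP-D3(BJ)/def2-SVP, in electronic energy in the gas phase, lowers the barrier, counted from the separated molecules, by 3.2 kcal/mol. The remaining pairing is this one: going from B3LYP-D3(BJ)/def2-SVP to ωB97X-D/def2-TZVP//B3LYP-D3(BJ)/def2-SVP, in electronic energy in the gas phase, raises the barrier, counted from the separated molecules, by 6.7 kcal/mol.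

The medium comes at the end of this survey. For a start, at B3LYP-D3(BJ)/def2-SVP, in electronic energy, a conductor-like polarizable continuum model of toluene in place of the gas phase moves the barrier, counted from the separated molecules, by 0.6 kcal/mol: the two values count as about the same. With the second treatment of that solvent, at B3LYP-D3(BJ)/def2-SVP, in electronic energy, the SMD (solvation model based on density) continuum model of toluene in place of the gas phase moves the barrier, counted from the separated molecules, by 0.7 kcal/mol: the two values count as about the same. Last of all, at B3LYP-D3(BJ)/def2-SVP, in electronic energy, the SMD (solvation model based on density) continuum model of acetonitrile in place of the gas phase moves the barrier, counted from the separated molecules, by 0.8 kcal/mol: the two values count as about the same.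

Where does the step lead? The step ends at a reaction energy that comes to -2.3 kcal/mol between the separate, relaxed molecules of the two sides, in electronic energy at ωB97M-V/def2-TZVP//B3LYP-D3(BJ)/def2-SVP in the gas phase. The blind forecast of -6.0 kcal/mol for the reaction energy in electronic energy between the separate, relaxed molecules of the two sides at ωB97M-V/def2-TZVP//B3LYP-D3(BJ)/def2-SVP in the gas phase proved 3.7 kcal/mol too low. The path itself has a reaction energy that comes to 6.3 kcal/mol between the minima at the two ends of the path, in electronic energy at ωB97M-V/def2-TZVP//B3LYP-D3(BJ)/def2-SVP in the gas phase. The original geometry level has a reaction energy that comes to 12.2 kcal/mol between the minima at the two ends of the path, in electronic energy at B3LYP-D3(BJ)/def2-SVP in the gas phase.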